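The forecaster reasoned that a four-membered closure of two double bonds would be unfavourable with both new bonds equally developed. It expected polarity to shape the saddle point.

What do the structures show? The reactants are `C[C:8](C)=[CH:1]N` and `N[CH:4]=[O:3]`, and the product is `C[C:8]1(C)[C@H:4](N)[O:3][C@@H:1]1N`. C8 carries two methyl groups, while C1 and C4 each carry an amino group. Between reactants and product C8-C4 forms and C1-O3 forms. C8-C1 drops to a single bond, and C4-O3 drops to a single bond. The product holds a ring of four atoms.

Which atoms would attract each other? The forecaster thought that the amino group on C1 would make C8 the nucleophilic carbon. It reasoned that C4 would be the electrophilic partner, and it thought that the amino group on C4 would blunt that somewhat. The forecaster pictured electron density pushed from C8 into C4, and it expected positive character at C1 and negative character at O3. The bond between C8 and C4 should therefore be the more developed one at the saddle point, and the contact between C1 and O3 was expected to be long there.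

How high would the barrier be? The forecaster argued that separated charge would find nothing around it to stabilise it. It also expected the two methyl groups on C8 to add to the cost. The forecaster thought that the donation from the amino group on C1 would keep the barrier from being extreme.

Where would the transition state lie? The forecaster judged that one bond partly made and one hardly made would mean a central transition state.

The RGD1 data set reports no path followed from this saddle point at a DFT level; it assigned the saddle point to this reaction with a trained classifier. The saddle point and the energies are the set's: electronic energies at B3LYP-D3/TZVP in the gas phase, each side as the set optimised it, each molecule on its own. Ours, at B3LYP-D3(BJ)/def2-SVP on the set's geometries, are the bond orders (Wiberg, IAO basis) and the IAO charges.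

How long are the two forming bonds? The optimised saddle point has a C8-C4 distance of 1.79 Å at the transition state. For this carbon-carbon contact, the forecast of 2.05 Å for C8-C4 is 0.26 Å longer than the calculated value. The other contact appears with a C1-O3 distance of 2.21 Å. The forecast of 2.45 Å for C1-O3 is 0.24 Å longer than the calculated value.

How far has each bond come? In bond order, C8-C4 has made 65% of its change in bond order, and C1-O3 has made 24% of its change in bond order. On average the two forming bonds stand at 45% of their change in bond order. As to the position of the saddle point, the blind forecast that the transition state would be central holds: this is a central transition state.

What do the energies say? The calculation gives a reaction energy of 7.6 kcal/mol. For the way back it finds a reverse barrier of 35.0 kcal/mol above the product. In the forward direction there is a 42.6 kcal/mol barrier above the separate reactants. On that height, the blind forecast of 34.0 kcal/mol for the barrier lies 8.6 kcal/mol under the calculated value.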